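Let us read the drawing, `O=[C:5]1C[C:8]2(C[O:1]2)[CH2:7]1>>O=[C:5]1C[C:8](=[CH2:7])C[O:1]1`, before anything else. The reactant `O=[C:5]1C[C:8]2(C[O:1]2)[CH2:7]1` is a four-membered ring that holds a ketone at C5. C5 is bonded to the methylene C7, and C7 is bonded to C8, the spiro carbon. C8 also belongs to a three-membered ring with the oxygen O1 and one further methylene. In the product `[CH2:7]=[C:8]1C[O:1][C:5](=O)C1` we find a five-membered ring in which O1 sits next to the carbonyl carbon, and C7 stands outside the ring as a terminal methylene on C8.

Which bonds have to change? C5-O1 forms. C5-C7 breaks. C8-O1 breaks. C7-C8 rises to a double bond. The four reacting atoms C5, C7, C8 and O1 make up a ring of four at the saddle point.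

What would one say from the structures alone? The forecaster reasoned that O1 is a weak nucleophile without any outside help, so that the whole electron flow should have to be organised at once. It thought that this costs energy, and it expected the opening of the two small rings to keep the barrier under that of a plain homolysis. The forecaster expected C5-C7 to be well stretched at the saddle point, since its cleavage would open the four-membered ring. The forecaster judged that bond formation from oxygen to a carbonyl carbon should come early, so it expected C5-O1 to be long there. By change in bond order it expected the carbon-carbon cleavage to be the further along of these two.

The data set of Grambow, Pattanaik and Green gives the saddle point and the energies at ωB97X-D3/def2-TZVP: electronic energies in the gas phase, each side as the set optimised it. Ours, at B3LYP-D3(BJ)/def2-SVP on the set's geometries, are the bond orders (Wiberg, IAO basis), the IAO charges and any energy named at that level. The set checked that the motion of the imaginary mode fits the bonds that change, and it reports no path followed down from the saddle point.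

Now we look at the geometry of the four-atom ring. The calculation gives lengths of 2.22 Å for C5-O1 and 2.01 Å for C5-C7 and 1.95 Å for C8-O1 at the transition state. On the forming bond: the forecast of 1.85 Å for C5-O1 was 0.37 Å too short. On the breaking carbon-carbon bond: the forecast of 2.05 Å for C5-C7 was 0.04 Å too long, which counts as a hit.

How far has each bond come? In bond order, C5-O1 has made 18% of its change in bond order, and C5-C7 has made 58% of its change in bond order. For the epoxide bond, C8-O1 has made 68% of its change in bond order. On C5-C7 against C5-O1: the blind forecast that C5-C7 would be further along than C5-O1 at the transition state holds: C5-C7 is further along than C5-O1 at the transition state. Where does the oxygen stand between its two carbons? The calculation gives a charge of -0.40 e on O1 in the reactant and a charge of -0.59 e on O1 at the transition state. As for the position of the saddle point, this is a central transition state.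

How high is the climb? The calculation gives a barrier above the reactant that comes to 70.0 kcal/mol. On that height: the blind forecast of 33.0 kcal/mol for the barrier was 37.0 kcal/mol too low. Comparing the two sides, the calculation gives a reaction energy of -37.7 kcal/mol. For the way back it gives a 107.7 kcal/mol reverse barrier above the product.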